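`N#C[C:3]1(C#N)[CH2:6][N:4]1c1ccc(-c2ccccc2Cl)cc1`

Two bonds have to change in this step, C3-C6 and N4-C6, and they are read off the reaction as drawn: `N#C[C:3]1(C#N)[CH2:6][N:4]1c1ccc(-c2ccccc2Cl)cc1>>N#C[C-:3](C#N)[N+:4](c1ccc(-c2ccccc2Cl)cc1)=[CH2:6]`. The step drawn here, read from left to right, is a ring opening of an aziridine to an azomethine ylide.

The reactant is a neutral molecule with one three-membered ring, made of two carbon atoms and one nitrogen atom. C3 is the ring carbon that bears two cyano groups; it has no hydrogen, and its other two bonds run to C6 and N4. C6 is the ring methylene, with two hydrogens and nothing else beyond its ring bonds. N4 carries no hydrogen either: its third bond goes to an aryl group, a benzene ring linked at its para position to a second benzene ring, and this second ring has a chlorine atom ortho to the link between the two rings. The drawn change is confined to the three ring atoms; the cyano groups and the whole aryl group stand unaltered on both sides of the arrow.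

The C3-C6 bond breaks, and the ring is gone. The N4-C6 bond rises to a double bond. C6 is now a methylene end, N4 bears a formal positive charge, and C3 bears a formal negative charge beside its two cyano groups, with the bond between this carbon and the nitrogen drawn in both structures.

Gas phase, electronic energies, barriers from the reactant at its lowest located minimum; the geometries come from B3LYP-D3(BJ)/def2-SVP. 24.4 kcal/mol at B3LYP-D3(BJ)/def2-SVP, 32.5 kcal/mol at ωB97M-V/def2-TZVP: this step's barrier moves by +8.1 kcal/mol between the two. Among the 57 steps of its class computed alike the median move is +8.1 kcal/mol; between +7.3 kcal/mol and +8.3 kcal/mol lie eight of ten: this step lies inside that span. The barrier at B3LYP-D3(BJ)/def2-SVP with the class's median added came within 0.8 kcal/mol of the barrier at ωB97M-V/def2-TZVP in eight of ten or more of these steps: allow for as much on a next step of the class. For this step too the sum came within the allowance: 32.5 kcal/mol, 0.0 kcal/mol from its barrier at ωB97M-V/def2-TZVP.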